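Which bonds have to be made and which broken, label by label, in `C1CC1[N+:1](=[CH2:4])[O-:7].C[C:8]#[CH:3]>>C[C:8]1=[CH:3][CH2:4][N:1](C2CC2)[O:7]1`? The step drawn here, read from left to right, is a 1,3-dipolar cycloaddition of a nitrone to an alkyne.

Two bonds form, C4-C3 and O7-C8. No bond breaks as drawn. Two bonds stay between the same atoms and change in order. C4-N1 drops to a single bond, and C3-C8 drops to a double bond. N1-O7 is drawn as a single bond on both sides, so the drawing shows no change there.

What are the two molecules that bring these atoms? The nitrone `[CH2:4]=[N+:1]([O-:7])C1CC1` holds the chain C4, N1, O7. N1 bears a formal positive charge and O7 a formal negative charge. C4 is joined to N1 by a double bond, and O7 is joined to N1 by a single bond. The alkyne `[CH:3]#[C:8]C` is propyne, and its triple bond lies between C3 and C8.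

What sits on each reacting atom? C4 is a methylene end and carries two hydrogens. N1 carries a cyclopropyl group, a ring of three carbons joined to N1 through one of them. That group therefore stands next to both C4 and O7. O7 carries no substituent. On the alkyne, C3 is the terminal carbon and carries one hydrogen, while C8 carries the methyl group. The two ends of the triple bond differ, and the drawing pairs them in one way: the methylene end C4 meets the hydrogen-bearing C3, and the oxygen O7 meets the methyl-bearing C8.

What does the product look like? A five-membered ring closes through C8, C3, C4, N1 and O7. C8 and C3 keep a double bond inside that ring, and C8 still carries the methyl group. C4 is a methylene group between C3 and N1. N1 is neutral and still carries the cyclopropyl group, and O7 links N1 to C8.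

What lies between the two ends? At the saddle point the reacting atoms form a ring of five atoms, and the path runs from that point down to the complex on one side and to the product on the other. How far along this path does the saddle point lie, and where does it stand among the steps of its class?

How far a bond has come means the share that it has made of its change in Wiberg bond order between the path's two ends; energies are electronic, at B3LYP-D3(BJ)/def2-SVP, in the gas phase, counted from the complex of the two partners.

The barrier comes to 15.7 kcal/mol, the reaction energy to -41.2 kcal/mol.

The saddle point in numbers: C4-C3 2.13 Å (bond order 0.38) and O7-C8 2.20 Å (bond order 0.27).

There the two forming bonds have come 32% of their way on the mean; in its class, 223 steps computed alike, the median is 31% and eight of ten lie between 28% and 33%: this step lies at the upper edge of that span, within a point of its end.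

Of these steps the half with a reaction energy of -43.3 kcal/mol or under has its saddle points at a median of 29%, the other half at 32%: in this class the bonds have come less far at the saddle points of the more downhill steps; this step is of the less downhill half.

Three classes computed alike, in the order of their median reaction energies, each with that median and with the median of how far the bonds have come at its saddle points: this step's class, 223 steps: -43.3 kcal/mol, 31%; a cycloreversion of a primary ozonide to a carbonyl oxide and a carbonyl compound, 32 steps: -10.1 kcal/mol, 54%; a 1,5-electrocyclisation of a vinyldiazo compound to a 3H-pyrazole, 58 steps: -2.4 kcal/mol, 41%.

In this step's class the bonds have come within 3 points of the class's median in eight of ten or more of the steps: so much to allow for on a next step of the class; less far the more downhill that next step is. At the more reliable ωB97M-V/def2-TZVP the median reaction energy for the 1,5-electrocyclisation of a vinyldiazo compound to a 3H-pyrazole would be about -9 kcal/mol in place of -2.4 kcal/mol.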